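Student: When someone quotes the barrier of this cycloaddition, which number do they mean?

Start with the drawn structures, `C=C[C:9]#[N+:6][O-:3]` and `CO/[CH:5]=[CH:8]/C#N`. In the first molecule C9 carries a vinyl group and is joined to N6, which bears the formal positive charge, and N6 is joined to O3, which bears the negative one. In the second molecule C5 carries a methoxy group and C8 carries a cyano group. C9-C5 forms and O3-C8 forms, so a five-membered ring closes, giving `C=CC1=NO[C@@H](C#N)[C@@H]1OC`.

The forecaster reasoned that the vinyl group on the dipole would make it somewhat less reactive. It reasoned that the two substituents on the alkene would add a cost at both ends, and that their electronic help would partly cancel. For the reaction energy, the forecaster argued that trading two pi bonds for two sigma bonds should release much energy, and that the conjugation given up on both partners would trim the release a little.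

Now a convention is needed: barriers are counted from the separated molecules; unless something else is named they are given in electronic energy, in the gas phase, at ωB97M-V/def2-TZVP//B3LYP-D3(BJ)/def2-SVP. For this saddle point the calculation gives a barrier in electronic energy above the separated molecules at ωB97M-V/def2-TZVP//B3LYP-D3(BJ)/def2-SVP in the gas phase that comes to 19.0 kcal/mol. On the height of the climb, the blind forecast of 14.0 kcal/mol for the barrier in electronic energy above the separated molecules at ωB97M-V/def2-TZVP//B3LYP-D3(BJ)/def2-SVP in the gas phase was 5.0 kcal/mol too low. The blind forecast of -45.0 kcal/mol for the reaction energy in electronic energy between the separate, relaxed molecules of the two sides at ωB97M-V/def2-TZVP//B3LYP-D3(BJ)/def2-SVP in the gas phase was 7.2 kcal/mol too low.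

That is one correct number among several. Walking through the kinds of energy, going from electronic energy to electronic energy with zero-point energy at B3LYP-D3(BJ)/def2-SVP in the gas phase moves the barrier, counted from the separated molecules, by 0.6 kcal/mol, which counts as about the same. Likewise, going from electronic energy to enthalpy at B3LYP-D3(BJ)/def2-SVP in the gas phase moves the barrier, counted from the separated molecules, by 0.0 kcal/mol, which counts as about the same. The free energy of activation is the free energy of the saddle point minus that of the starting molecules, thermal and entropic terms included. Here going from electronic energy to free energy (harmonic, 1 atm) at B3LYP-D3(BJ)/def2-SVP in the gas phase raises the barrier, counted from the separated molecules, by 13.3 kcal/mol. The same saddle point then has a barrier in free energy (harmonic, 1 atm) above the separated molecules at ωB97M-V/def2-TZVP//B3LYP-D3(BJ)/def2-SVP in the gas phase that comes to 32.3 kcal/mol. With the other treatment of the low modes one finds a barrier in free energy (low modes after Grimme, 1 atm) above the separated molecules at ωB97M-V/def2-TZVP//B3LYP-D3(BJ)/def2-SVP in the gas phase that comes to 32.7 kcal/mol. Changing the standard state leaves a barrier in free energy (harmonic, 1 M) above the separated molecules at ωB97M-V/def2-TZVP//B3LYP-D3(BJ)/def2-SVP in the gas phase that comes to 30.4 kcal/mol.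

Last, keep the geometries and change the level: the barrier in electronic energy above the separated molecules in the gas phase, always with the saddle point and the minima on both sides as optimised at B3LYP-D3(BJ)/def2-SVP, comes to 13.5 kcal/mol at B3LYP-D3(BJ)/def2-SVP, 17.7 kcal/mol at M06-2X/6-31G(d), 13.6 kcal/mol at PBE0-D3(BJ)/def2-SVP, 16.2 kcal/mol at PBE0-D3(BJ)/def2-TZVP and 19.0 kcal/mol at ωB97M-V/def2-TZVP. Against the geometry's own level, going from B3LYP-D3(BJ)/def2-SVP to M06-2X/6-31G(d)//B3LYP-D3(BJ)/def2-SVP, in electronic energy in the gas phase, raises the barrier, counted from the separated molecules, by 4.2 kcal/mol. For the next one, going from B3LYP-D3(BJ)/def2-SVP to PBE0-D3(BJ)/def2-SVP//B3LYP-D3(BJ)/def2-SVP, in electronic energy in the gas phase, moves the barrier, counted from the separated molecules, by 0.1 kcal/mol, which counts as about the same. Finally, going from B3LYP-D3(BJ)/def2-SVP to PBE0-D3(BJ)/def2-TZVP//B3LYP-D3(BJ)/def2-SVP, in electronic energy in the gas phase, raises the barrier, counted from the separated molecules, by 2.8 kcal/mol.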